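Which groups sit on the reacting atoms has to be known before anything else, and the drawing answers that: `O=S(=O)(c1ccccc1)[CH:7]=[N+:8]=[N-:9].CS[CH:6]=[CH2:1]>>CS[C@H:6]1[N:9]=[N:8][C@@H:7](S(=O)(=O)c2ccccc2)[CH2:1]1`. C7 bears the phenylsulfonyl group and is joined to N8, with N9 at the end of the chain. C6 bears the methylthio group, and its neighbour C1 is a methylene end. Two bonds form, C7-C1 and N9-C6, and the product holds a ring of five atoms. C7-N8 and C1-C6 each drop to a single bond.

The step drawn here, read from left to right, is a 1,3-dipolar cycloaddition of a diazo compound to an alkene.

What could be said from the structures alone? The forecaster reasoned that the phenylsulfonyl group would lower the empty orbital of the dipole and that the methylthio group would raise the filled orbital of the alkene. The forecaster thought this matching would ease the barrier. It also expected a price to be paid in the stabilised diazo reactant, the lost diazo conjugation and the pyramidal alkene carbons. For the two sides, the forecaster reasoned that the new ring would release energy, and it expected the lost sulfonyl conjugation to reduce that release.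

How high is the climb, and in which kind of energy? What follows is electronic energy at ωB97M-V/def2-TZVP on geometries from B3LYP-D3(BJ)/def2-SVP in the gas phase wherever nothing else is named, with each barrier counted from the separated molecules. The calculation gives a barrier of 16.3 kcal/mol in electronic energy above the separated molecules at ωB97M-V/def2-TZVP//B3LYP-D3(BJ)/def2-SVP in the gas phase. The blind forecast of 14.0 kcal/mol for the barrier in electronic energy above the separated molecules at ωB97M-V/def2-TZVP//B3LYP-D3(BJ)/def2-SVP in the gas phase came out 2.3 kcal/mol too low.

Is that bare number the one to quote? Zero-point energy is the next term to ask about. Going from electronic energy to electronic energy with zero-point energy at B3LYP-D3(BJ)/def2-SVP in the gas phase raises the barrier, counted from the separated molecules, by 1.4 kcal/mol. Enthalpy comes next, and going from electronic energy to enthalpy at B3LYP-D3(BJ)/def2-SVP in the gas phase moves the barrier, counted from the separated molecules, by 0.7 kcal/mol, which counts as about the same.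

What does free energy do? Going from electronic energy to free energy (harmonic, 1 atm) at B3LYP-D3(BJ)/def2-SVP in the gas phase raises the barrier, counted from the separated molecules, by 15.5 kcal/mol. The saddle point then stands at a barrier of 31.8 kcal/mol in free energy (harmonic, 1 atm) above the separated molecules at ωB97M-V/def2-TZVP//B3LYP-D3(BJ)/def2-SVP in the gas phase. With the low modes treated differently, the figure is a barrier of 32.0 kcal/mol in free energy (low modes after Grimme, 1 atm) above the separated molecules at ωB97M-V/def2-TZVP//B3LYP-D3(BJ)/def2-SVP in the gas phase.

One question remains open, the standard state. The standard state of a free energy for dissolved molecules is a fixed concentration, the molar one, in place of a fixed pressure. The harmonic treatment on that footing yields a barrier of 29.9 kcal/mol in free energy (harmonic, 1 M) above the separated molecules at ωB97M-V/def2-TZVP//B3LYP-D3(BJ)/def2-SVP in the gas phase. The low-mode treatment on that footing yields a barrier of 30.2 kcal/mol in free energy (low modes after Grimme, 1 M) above the separated molecules at ωB97M-V/def2-TZVP//B3LYP-D3(BJ)/def2-SVP in the gas phase.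

Where does the step lead? The path ends with a reaction energy of -29.0 kcal/mol in electronic energy between the minima at the two ends of the path at B3LYP-D3(BJ)/def2-SVP in the gas phase. The same path shows a reaction energy of -33.8 kcal/mol in electronic energy between the minima at the two ends of the path at ωB97M-V/def2-TZVP//B3LYP-D3(BJ)/def2-SVP in the gas phase. The separated sides give a reaction energy of -40.5 kcal/mol in electronic energy between the separate, relaxed molecules of the two sides at ωB97M-V/def2-TZVP//B3LYP-D3(BJ)/def2-SVP in the gas phase. The blind forecast of -30.0 kcal/mol for the reaction energy in electronic energy between the separate, relaxed molecules of the two sides at ωB97M-V/def2-TZVP//B3LYP-D3(BJ)/def2-SVP in the gas phase came out 10.5 kcal/mol too high.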